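`N[O:2][C:6](=O)[O:7][C:1](N)=O`

C1-O2, C1-O7, C6-O2 and C6-O7 are the bonds you have to watch in this reaction: `N[O:2][C:6](=O)[O:7][C:1](N)=O>>O=[C:6]=[O:7].N[O:2][C:1](N)=O`. Steps of two public data sets, computed anew, with the same pattern of forming, breaking and order-changing bonds between the same elements make up its class.

What do you have in front of you? The reactant holds no ring as drawn. It has two carbonyl carbons, C1 and C6, and O7 is the bridge between them. Look at C6 and you find three oxygens: its carbonyl oxygen, the bridging O7, and O2. Look at C1 and you find its carbonyl oxygen, O7 and an amino group. O2 carries the second amino group, so it is bonded to one carbon and one nitrogen. All four reacting atoms are carbons or oxygens. The nitrogen-oxygen bond at O2, the two amino groups and the two carbonyl oxygens are spectators in the bond changes as drawn.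

Which bonds have to go? C1-O7 breaks, and C6-O2 breaks. Which bond has to be made? C1-O2 forms, and O2, bonded to C6 in the reactant, ends up on C1. And what about O7, which stays on C6? C6-O7 rises to a double bond. At the saddle point, C1, O2, C6 and O7 form a ring of four atoms.

What comes out? Two molecules do. One is carbon dioxide, `O=[C:6]=[O:7]`, in which C6 bears O7 and its carbonyl oxygen, each by a double bond. The other is `N[O:2][C:1](N)=O`, in which C1 now bears O2 in place of O7, and O2 still carries its amino group.

Electronic energies in the gas phase, barriers from the minimum at the reactant end of the path; both levels on geometries from B3LYP-D3(BJ)/def2-SVP. Between B3LYP/def2-SVP and B3LYP-D3(BJ)/def2-SVP this step's barrier moves by -1.2 kcal/mol: from 38.0 kcal/mol to 36.8 kcal/mol. In its class, 112 steps computed alike, the same change comes to -0.7 kcal/mol in the median and to between -1.5 kcal/mol and -0.1 kcal/mol in eight of ten: this step lies inside that span. For a next step of this class computed alike: add the class's median to the barrier at B3LYP/def2-SVP and allow for 0.8 kcal/mol: in eight of ten or more of these steps the sum lay that near the barrier at B3LYP-D3(BJ)/def2-SVP. This step's own sum, 37.3 kcal/mol, misses its barrier at B3LYP-D3(BJ)/def2-SVP by 0.5 kcal/mol: within the allowance; without the median added the miss is 1.2 kcal/mol; this step is itself among the 112 steps counted.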